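Notes to self, starting from what sits around the reacting atoms in the drawing: `C[C:3]#[N+:4][CH-:1]/[CH:2]=[C:10](/C1OCCO1)[CH3:5]>>C/[CH:3]=[N:4]/[CH:1]=[CH:2]\[C:10](C1OCCO1)=[CH2:5]`.

As drawn, from left to right, this step is a [1,6] shift of hydrogen from a methyl group, cis to the dipole on the far carbon of the vinyl group, to the nitrile carbon of a C-vinyl nitrile ylide, giving a 2-azatriene.

In the ylide, C3 carries a methyl group and is triple-bonded to N4, which bears the formal plus charge. N4 is joined to C1, a carbon with one hydrogen and the formal minus charge. C1 is bonded to C2, which also has one hydrogen, and C2-C10 is drawn as a double bond. C10 carries two groups: the methyl carbon C5, which holds H5, and a dioxolane ring, five-membered with two oxygens, attached through the carbon between those oxygens.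

H5 passes from C5 to C3: H5-C5 breaks and H5-C3 forms. C5-C10 rises to a double bond, which leaves C5 as a methylene end. C10-C2 drops to a single bond, and C2-C1 rises to a double bond. Between the nitrile carbon and the nitrogen, the drawing goes from a triple bond to a double bond, and C3 holds the former H5 beside its methyl group. The product carries no formal charges.

One level serves throughout, B3LYP-D3(BJ)/def2-SVP, and the energies are electronic; each barrier stands above the reactant at its lowest located minimum; every structure stays as optimised in the gas phase; a solvent model changes the energy alone.

For this step the calculation gives a barrier of 13.5 kcal/mol in the gas phase and of 13.7 kcal/mol in a conductor-like polarizable continuum model of toluene, a shift of +0.2 kcal/mol with the change of medium.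

Among the steps counted for the class, 166 in all, the shift of the barrier has +0.6 kcal/mol as its median and +0.4 kcal/mol to +0.8 kcal/mol as the span of eight in ten; this step is not one of the counted; it lies below that span.

If a further step of this class is in question, add 0.6 kcal/mol to its barrier in the gas phase to estimate the one in the conductor-like model of toluene, plus or minus 0.2 kcal/mol, the span's greatest distance from the median; the margin is as wide as the shift scatters in the class and says nothing of a model's accuracy.

On the present step 13.5 kcal/mol plus 0.6 kcal/mol comes out at 14.1 kcal/mol; the calculation in the conductor-like model of toluene gives 13.7 kcal/mol, and that leaves 0.4 kcal/mol, outside the margin; had nothing been added, only 0.2 kcal/mol would lie between the two: this step is served better without the rule.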